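`CC[C:7]1=[CH:1][CH2:2][N:9]=[N:8][C@H:4]1c1ccccc1>>CC/[C:7]([CH:1]=[CH2:2])=[CH:4]\c1ccccc1.[N:9]#[N:8]`

`COC[C:7]1=[CH:1][CH2:2][N:9]=[N:8][C@H:4]1c1ccccc1>>COC/[C:7]([CH:1]=[CH2:2])=[CH:4]\c1ccccc1.[N:9]#[N:8]`

As drawn, from left to right, either reaction is a retro-Diels-Alder loss of dinitrogen from a 3,6-dihydropyridazine to a diene.

The ethyl member and the methoxymethyl member share one ring. It has six atoms: C7, C1, C2, N9, N8 and C4, with a carbon-carbon double bond between C7 and C1 and a nitrogen-nitrogen double bond between N8 and N9. C2 is a methylene carbon between C1 and N9. C4 carries the phenyl ring and one hydrogen, and it is the stereocentre of the drawing.

In both reactions, C2-N9 and C4-N8 break, and the ring opens at those two places. C2-C1 rises to a double bond, C7-C4 rises to a double bond, and C1-C7 drops to a single bond. N8 and N9 leave as dinitrogen, with N8-N9 now a triple bond. The other product is a diene running C2, C1, C7, C4, with a terminal methylene at C2 and the phenyl ring on C4.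

One group differs, and it sits on C7. The ethyl member has an ethyl group there. The methoxymethyl member has a methylene carbon on C7, then an oxygen, then a methyl group. C7 is bonded to C4, an atom whose bond to N8 breaks, but neither breaking bond ends on C7 itself. C7 stands two bonds from C2, and the group stays on C7 in the diene.

The two barriers have one kind of zero: the reactant at its lowest located minimum; at 1.0 kcal/mol or less a gap counts as too close to call; no structure is optimised anew for the other kind of energy: geometries and harmonic frequencies are those of B3LYP-D3(BJ)/def2-SVP; every barrier below is computed at B3LYP-D3(BJ)/def2-SVP in the gas phase; 298.15 K and 1 atm, ideal gas, are the conditions of the free energies.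

The ethyl member comes to a barrier of 9.2 kcal/mol in electronic energy, the methoxymethyl member to one of 7.7 kcal/mol: the methoxymethyl member has the lower one, by 1.5 kcal/mol.

The barriers in free energy are 7.0 kcal/mol for the ethyl member and 7.2 kcal/mol for the methoxymethyl member: 0.2 kcal/mol apart, and so too close to call.

Between electronic energy and free energy the two barriers move by -2.2 kcal/mol (the ethyl member) and -0.5 kcal/mol (the methoxymethyl member); with its sign, as the methoxymethyl member's barrier less the ethyl member's, the gap reads -1.5 kcal/mol and then +0.2 kcal/mol: a move of 1.7 kcal/mol.

Among 315 counted pairs that 253 reactions of the class form, the same change of the kind of energy moves a barrier by 1.8 kcal/mol in the median and a pair's gap by 0.4 kcal/mol, sizes without sign; eight of ten gaps move by 0.7 kcal/mol or less; counted over the 144 pairs whose gap is called in electronic energy: the same order in free energy in 120, the other order in none, too close to call in 24; this pair is one of those counted.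

When a further pair of the class is taken up, the gap in free energy is estimated as the gap in electronic energy, plus or minus 0.7 kcal/mol in eight cases of ten; against a gap's 0.4 kcal/mol, a barrier's own median move is 1.8 kcal/mol: twice as much or more; what is counted is how the change of the kind of energy carries through a pair, not the error of the harmonic treatment.

This pair's own move of the gap, 1.7 kcal/mol, lies beyond the 0.7 kcal/mol of eight in ten; and the order that is called in electronic energy cannot be called in free energy.

How often such an estimate holds was counted on some computed cases of the class; for further cases it may hold less often.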